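`C1CC1[N+:8](=[CH2:3])[O-:9].C/[CH:4]=[CH:5]/C(F)(F)F`

The ring in which the bonds change has five atoms, C3, N8, O9, C4 and C5, and the reaction as drawn is `C1CC1[N+:8](=[CH2:3])[O-:9].C/[CH:4]=[CH:5]/C(F)(F)F>>C[C@H:4]1[O:9][N:8](C2CC2)[CH2:3][C@@H:5]1C(F)(F)F`. The step drawn here, read from left to right, is a 1,3-dipolar cycloaddition of a nitrone to an alkene.

Which atoms come from which molecule? The nitrone `[CH2:3]=[N+:8]([O-:9])C1CC1` supplies C3, N8 and O9. N8 carries the cyclopropyl group and a formal positive charge, O9 carries a formal negative charge, and C3 is a methylene end joined to N8 by a double bond. The alkene `C/[CH:4]=[CH:5]/C(F)(F)F` supplies C4 and C5, joined by a double bond; C4 bears the methyl group and C5 bears the trifluoromethyl group.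

Which bonds have to change to reach `C[C@H:4]1[O:9][N:8](C2CC2)[CH2:3][C@@H:5]1C(F)(F)F`? Two bonds form, C3-C5 and O9-C4. C3-N8 drops to a single bond, and C5-C4 drops to a single bond. In the drawn ring O9 is bonded to N8 and C4, C4 to C5, C5 to C3, and C3 back to N8. The methyl group stays on C4, the trifluoromethyl group on C5 and the cyclopropyl group on N8. The transition state in this calculation is the exo one, with methyl as the reference group.

That leaves two things for the calculation: how high the barrier stands and where on the path the transition state lies. To follow the path, a convention comes in. Here the level is B3LYP-D3(BJ)/def2-SVP in the gas phase, energies are told in electronic energy and a barrier is measured from the complex of the two partners, save where something else is named. By bond order is meant the Wiberg bond order in the IAO basis, by charge the IAO charge.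

The atoms to watch along the path are C3 with C5 and O9 with C4: once 49% of the stretch of the path in which the bonds change lies behind, the electronic energy at B3LYP-D3(BJ)/def2-SVP in the gas phase has come to 13.5 kcal/mol above the complex of the two partners; C3-C5 measures 2.20 Å (bond order 0.35), O9-C4 measures 2.10 Å (0.33).

How high is the barrier? The calculation finds a 13.6 kcal/mol barrier in electronic energy above the complex of the two partners at B3LYP-D3(BJ)/def2-SVP in the gas phase, and beside it stands a 16.5 kcal/mol barrier in electronic energy above the complex of the two partners at ωB97M-V/def2-TZVP//B3LYP-D3(BJ)/def2-SVP in the gas phase.

Where does the transition state lie? 52% of the stretch of the path in which the bonds change lies before the transition state.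

How far have the bond changes come there? Judged by how far the bond changes have come, the transition state is early. The path runs in one stage.

Past the transition state the eye stays on C3 with C5 and O9 with C4: once 96% of the stretch of the path in which the bonds change lies behind, the electronic energy at B3LYP-D3(BJ)/def2-SVP in the gas phase has come to 10.8 kcal/mol below the complex of the two partners; C3-C5 measures 1.63 Å (bond order 0.91), O9-C4 measures 1.59 Å (0.84).

The path goes on beyond the point at 96% of that stretch: the energy there is still 9.1 kcal/mol above the minimum at the product end of the path. Between the two ends, the calculation has a reaction energy of -19.9 kcal/mol in electronic energy between the minima at the two ends of the path at B3LYP-D3(BJ)/def2-SVP in the gas phase.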